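`Cl[C:9]1=[CH:6][CH:5]=[CH:8]C1.FC(F)(F)[CH:3]=[O:4]>>FC(F)(F)[C@H:3]1[C@:9]2(Cl)C[C@@H:8]([CH:5]=[CH:6]2)[O:4]1`

`Cl[C:9]1=[CH:6][CH:5]=[CH:8]C1.C[CH:3]=[O:4]>>C[C@@H:3]1[C@@:9]2(Cl)C[C@H:8]([CH:5]=[CH:6]2)[O:4]1`

The two reactions shown share their class: either one, taken from left to right as drawn, is a hetero-Diels-Alder reaction of a diene with a heterodienophile.

One group separates the two structures: the trifluoromethyl member carries a trifluoromethyl group on C3 where the methyl member carries a methyl group. The left-hand side of each reaction holds two molecules. One is a five-membered carbon ring with chlorine on C9, double bonds between C9 and C6 and between C5 and C8, and a methylene carbon linking C8 to C9. The other is an aldehyde, with C3 doubly bonded to O4 and bearing a hydrogen and the changed group. The right-hand side of each reaction is one bicyclic molecule. It has two bonds that the left-hand side lacks: C9-C3 forms and C8-O4 forms, closing a six-membered ring of C3, C9, C6, C5, C8 and O4, which the methylene carbon bridges between C8 and C9. No link between two atoms is gone from the right-hand side; C9-C6, C5-C8 and C3-O4 each drop to a single bond, and C6-C5 rises to a double bond. On both sides the changed group sits on C3, itself an atom of the bonds C9-C3 and C3-O4.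

Lower means more negative or less positive, and a lower member is named only where the two differ by more than 1.0 kcal/mol; one definition serves both members: right-hand side less left-hand side, taken between the separate, relaxed molecules of the two sides; the four numbers rest on the structures optimised at B3LYP-D3(BJ)/def2-SVP; gas phase and electronic energy are common to the four reaction energies. For the reaction energy at M06-2X/def2-TZVP the calculation returns -17.2 kcal/mol for the trifluoromethyl member and -11.1 kcal/mol for the methyl member: a difference of 6.1 kcal/mol, and the trifluoromethyl member lies lower. At ωB97M-V/def2-TZVP the reaction energy of the trifluoromethyl member is -18.5 kcal/mol and that of the methyl member -12.3 kcal/mol: the trifluoromethyl member is lower in reaction energy by 6.2 kcal/mol. The methyl member's reaction energy less the trifluoromethyl member's equals the energy of an exchange on paper, in which the methyl member's reaction runs forwards and the trifluoromethyl member's backwards. The trifluoromethyl member's reaction energy shifts by -1.3 kcal/mol between M06-2X/def2-TZVP and ωB97M-V/def2-TZVP; the methyl member's shifts by -1.2 kcal/mol; the difference between the two changes by 0.1 kcal/mol, from +6.1 kcal/mol to +6.2 kcal/mol. From 530 reactions of this class 527 pairs were formed and counted: this change of level shifts a reaction energy by 0.7 kcal/mol and the difference within a pair by 0.2 kcal/mol, median sizes; in eight pairs out of ten the difference changes by at most 0.5 kcal/mol; ranking is possible at M06-2X/def2-TZVP for 373 pairs: at ωB97M-V/def2-TZVP the ranking comes out the same in 354, opposite in none, too close to call in 19; that count includes this pair. Given a further pair from this class, the difference at ωB97M-V/def2-TZVP can be put equal to the one at M06-2X/def2-TZVP, a rule that is off by 0.5 kcal/mol or less eight times out of ten; the lower member stays the lower in 354 of 373 pairs that can be ranked; the 0.2 kcal/mol of a difference compares with 0.7 kcal/mol for a reaction energy on its own: at least double; the counts compare one setting with the other and give no verdict on either level. Carried over unchanged, this pair's difference would be off by 0.1 kcal/mol, within the 0.5 kcal/mol allowed; and the trifluoromethyl member keeps the lower reaction energy from M06-2X/def2-TZVP to ωB97M-V/def2-TZVP.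

How often such an estimate holds was counted on some computed cases of the class; for further cases it may hold less often.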